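Start with only what is drawn, and trust nothing further: `Clc1ccccc1[CH2:8][C:5][Cl:3]>>Clc1ccccc1/[CH:8]=[CH:5]\[Cl:3]`. C5 has two neighbours, Cl3 and C8. C8 carries H8, a second hydrogen and a benzene ring, and that ring has a chlorine of its own on the carbon next to the point of attachment. As drawn, from left to right, this step is a 1,2-shift of hydrogen in a singlet carbene. Read off the two sides, H8-C5 forms and H8-C8 breaks, while C8-C5 rises to a double bond. The drawing stops there. It is silent on the structure at the top of the path, on the height of that top and on where the step ends.

What has to be known about H8? Two lengths frame the question: H8-C8 measuring 1.11 Å at the reactant end of the path and H8-C5 measuring 1.09 Å at the product end of the path. Where does the hydrogen stand at the saddle point? H8-C5 at the transition state, 1.33 Å, and H8-C8, 1.30 Å, are about the same.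

A distance is one measure, so how far have the bonds themselves come? Here by bond order is meant the Wiberg bond order in the IAO basis, by charge the IAO charge, at B3LYP-D3(BJ)/def2-SVP. The transition state has a bond order of 0.43 for H8-C5 at the transition state and a bond order of 0.46 for H8-C8. In terms of progress, H8-C5 has covered 44% of the way to its product bond order, and H8-C8 has covered 47% of the way to its product bond order. What of the two bonds that H8 leaves out, the one between the carbons and the one to chlorine? The calculation has a bond order of 1.47 for C8-C5 and a bond order of 1.10 for Cl3-C5.

Where does this structure lie between reactant and product, and is there any stop on the way? The saddle point is central, and the path runs in one stage.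

What motion carries the system across? The optimised structure has a single imaginary frequency of 1191i cm-1, and of the stretching of the two forming and breaking bonds in the imaginary mode, H8-C5 makes up 50%.

A sceptic also asks where the charge goes as H8 travels, atom by atom. H8 carries 0.19 e on H8 at the reactant end of the path and 0.26 e on H8 at the transition state. On the donating carbon the pair is -0.28 e on C8 at the reactant end of the path and -0.13 e on C8 at the transition state. On the receiving carbon it is -0.15 e on C5 at the reactant end of the path and -0.27 e on C5 at the transition state.

Only now comes the question of height, and for that a convention is needed: unless something else is named, an energy here is a free energy (low modes after Grimme, 1 atm) at ωB97M-V/def2-TZVP on geometries from B3LYP-D3(BJ)/def2-SVP in the gas phase, and a barrier is counted from the minimum at the reactant end of the path. The climb comes out as a 9.4 kcal/mol barrier in free energy (low modes after Grimme, 1 atm) above the minimum at the reactant end of the path at ωB97M-V/def2-TZVP//B3LYP-D3(BJ)/def2-SVP in the gas phase. And where does the step end? The calculation closes it with a reaction energy in free energy (low modes after Grimme, 1 atm) between the minima at the two ends of the path at ωB97M-V/def2-TZVP//B3LYP-D3(BJ)/def2-SVP in the gas phase that comes to -54.9 kcal/mol.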